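`C[C@@H:5]1[CH:1]=[C:8](Cl)[CH2:9][S:7]1(=O)=O>>C/[CH:5]=[CH:1]/[C:8](Cl)=[CH2:9].O=[S:7]=O`

`C[Si](C)(C)O[C:8]1=[CH:1][C@@H:5](C)[S:7](=O)(=O)[CH2:9]1>>C[Si](C)(C)O[C:8](/[CH:1]=[CH:5]/C)=[CH2:9].O=[S:7]=O`

Taken from left to right as drawn, each of the two reactions is a cheletropic loss of sulfur dioxide from a 3-sulfolene to a diene.

Both reactions begin from a five-membered ring that holds a sulfur atom bearing two oxygen atoms and a carbon-carbon double bond, and both end in two molecules: sulfur dioxide and an open-chain diene. On the left-hand side the ring runs from S7 through C5, C1, C8 and C9 back to S7; C5 bears a methyl group, and the double bond lies between C1 and C8. On the right-hand side of each reaction two bonds to sulfur are gone: C5-S7 breaks and C9-S7 breaks, which opens the ring and frees S7 as sulfur dioxide. The carbon chain has two double bonds that the left-hand side lacks: C5-C1 rises to a double bond and C8-C9 rises to a double bond, while C1-C8 drops to a single bond. The stereocentre at C5 is gone. The one group that is changed stands on C8: a chlorine atom in the chloro member, and a trimethylsiloxy group, bound through its oxygen atom, in the trimethylsiloxy member. On the left-hand side it sits on a ring carbon whose bonds change, next to C9, which holds a bond to S7. On the right-hand side it sits on C8 as an inner carbon of the diene, between C1 and the methylene end C9.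

The structures of reactants and products were optimised once, at B3LYP-D3(BJ)/def2-SVP, and both levels use them; a reaction energy is, for both members, the difference between the separate, relaxed molecules of the two sides, left-hand side subtracted from right-hand side; which member has the lower, that is the more negative, reaction energy is said only for differences above 1.0 kcal/mol; the four reaction energies are electronic energies, computed for the gas phase.

For the reaction energy at M06-2X/def2-TZVP the calculation returns 14.2 kcal/mol for the chloro member and 15.7 kcal/mol for the trimethylsiloxy member: the chloro member is lower in reaction energy by 1.5 kcal/mol.

The reaction energies at ωB97M-V/def2-TZVP are 14.9 kcal/mol (the chloro member) and 16.6 kcal/mol (the trimethylsiloxy member); the two differ by 1.7 kcal/mol, with the chloro member the lower.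

Run the trimethylsiloxy member's reaction forwards and the chloro member's backwards, on paper: the energy of that exchange is the trimethylsiloxy member's reaction energy less the chloro member's.

Between M06-2X/def2-TZVP and ωB97M-V/def2-TZVP the shifts in reaction energy are +0.7 kcal/mol for the chloro member, +0.9 kcal/mol for the trimethylsiloxy member; the difference was +1.5 kcal/mol and becomes +1.7 kcal/mol: a change of 0.2 kcal/mol.

For 438 counted pairs from 294 reactions of the class, the median sizes are 0.9 kcal/mol for the shift of a reaction energy and 0.2 kcal/mol for the change of a difference; in eight pairs out of ten the change stays at 0.5 kcal/mol or less; a lower member is named at M06-2X/def2-TZVP in 333 pairs; at ωB97M-V/def2-TZVP that member stays lower in 314, gives way in none, and the call is too close in 19; this pair was itself counted for the class.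

On a further pair from this class, take the difference as it stands at M06-2X/def2-TZVP and use that value at ωB97M-V/def2-TZVP: eight pairs out of ten stay within 0.5 kcal/mol; the ranking is kept in 314 of 333 ranked pairs; a difference changes by 0.2 kcal/mol in the median, a reaction energy on its own shifts by 0.9 kcal/mol: at least twice as much; whether either level is right in itself, these counts do not say.

This pair's own difference changes by 0.2 kcal/mol between the two settings, within the rule's 0.5 kcal/mol; the chloro member stays the lower member, at M06-2X/def2-TZVP and at ωB97M-V/def2-TZVP.

How often such an estimate holds was counted on some computed cases of the class; for further cases it may hold less often.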